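The forecaster could see the structures, the bonds that change and the question asked, and it could see no number of the calculation. The step as drawn is `[C@H]12[C:3](C(C)=C([C@@H](C2)C)CO)=[CH:6][C:8](C1)C.c1cccc(c1)S(=O)([CH:2]=[CH2:9])=O>>CC1[C:3]2[C@H](C[C@@H](C)C=1CO)C[C@:8]([CH2:9][CH:2]S(=O)(c1ccccc1)=O)(C)[CH:6]=2`. In kind, the step is an addition of a carbon radical to an alkene with an acceptor group. In the substrate C8 bears a methyl group and the unpaired electron, and it is bonded to C6 of the double bond between C6 and C3. C9 is the terminal methylene of the phenyl vinyl sulfone, and C2 bears the sulfonyl group. C8-C9 forms, and in the product the unpaired electron is drawn on C2.

What has to be known? How high the barrier is, and how long C8-C9 is at the transition state. The forecaster reasoned that the spin of the substrate was spread over an allyl-type and further pentadienyl-like system. It expected the radical to be fairly nucleophilic and the alkene strongly electron-poor, so polar effects should help. The forecaster thought that attack at C9 would keep the demand moderate, although C8 would become a quaternary centre. It argued that the radical would have to give up its extended delocalization. The sulfonyl group should add only modest stabilization to the new radical at C2, and the step should be only mildly exothermic. It assumed a further cost from losing part of the weak contacts between the two partners. It expected a barrier clearly higher than for an unstabilized tertiary radical. The transition state should lie somewhat later than for a fast alkyl addition, but the forming bond should be long.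

What can test this? Energies and geometries were computed with OrbMol v2, a neural network potential. The scale is gas-phase electronic energy, from the complex of the two partners.

How far apart are the two carbons at the transition state? The computation finds C8-C9 at 2.11 Å at the transition state, and the guess of 2.25 Å for C8-C9 turned out 0.14 Å too long. For comparison, the new bond stands at C8-C9 at 1.56 Å at the product end of the path.

What of the vinyl bond of the sulfone? The optimised structures give a C9-C2 distance of 1.32 Å at the path's reactant end, C9-C2 at 1.37 Å at the transition state and C9-C2 at 1.48 Å at the path's product end. The two ring bonds beside the radical centre need the same check. The ring bond at C8 shows C8-C6 measuring 1.36 Å at the start of the path, C8-C6 at 1.44 Å at the saddle point and C8-C6 at 1.51 Å at the path's product end. Its neighbour in the ring carries C6-C3 at 1.42 Å at the start of the path, C6-C3 at 1.36 Å at the saddle and C6-C3 at 1.33 Å in the path's last minimum.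

What remains to be asked is the energy. Overall the step comes with a 1.1 kcal/mol reaction energy from start to end of the path. At this level, and counted from the complex, that is slightly uphill, so the guess of a mildly exothermic step did not hold. And how high is the climb? The step faces a barrier of 19.1 kcal/mol. The blind forecast of 13.0 kcal/mol for the barrier lay 6.1 kcal/mol too low. The barrier is counted from a single conformer and arrangement of the partners, and a lower one is not ruled out. The potential was trained to match ωB97M-V with def2-TZVPD. The drawing leaves out a hydrogen bond from a hydroxyl hydrogen of the substrate to a sulfonyl oxygen of the phenyl vinyl sulfone, present at the start.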